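`C[C:2]1=[CH:6][C:8](=O)[C@:1]1(C)C1OCCO1`

Notes to self on this step. Start with the ring as drawn. C1 is the quaternary ring carbon: it carries a methyl group and a dioxolane ring, attached through the carbon between the two ring oxygens. Next to it sits C8, the carbonyl carbon. On its other side C1 is joined to C2, which bears a second methyl group and a double bond to C6. C6 has one hydrogen and is joined to C8, and that closes a four-membered ring.

Here is the step: `C[C:2]1=[CH:6][C:8](=O)[C@:1]1(C)C1OCCO1>>C/[C:2]([CH:6]=[C:8]=O)=[C:1](\C)C1OCCO1`

As drawn, from left to right, this step is an electrocyclic ring opening of a cyclobutenone to a vinylketene.

Reading across, C8-C1 breaks and no bond forms. C2-C1 rises to a double bond, C6-C2 drops to a single bond, and C8-C6 rises to a double bond, which leaves C8 as the central carbon of a ketene. C1 and C2 each keep their methyl group, C1 keeps the dioxolane ring, and C6 keeps its hydrogen. The carbonyl oxygen stays on C8, and the two oxygens of the dioxolane ring stand on no bond that changes. The four-membered ring is gone on the right.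

Before any numbers, here is what a forecaster expected from the structures alone. The forecaster reasoned that the electrons would simply reorganize around the four ring carbons as the ring unzips. It pictured a pericyclic process with a single cyclic transition state, so it expected one smooth stage. The forecaster argued that stretching C8-C1 and partly twisting the ring should cost energy. Opening the four-membered ring and conjugating the developing ketene with the new double bond were expected to pay part of that back. Ring form and vinylketene were expected to lie close in energy, so the transition state should sit roughly midway between the two ends.

Now the path itself. For the energies from here on, unless something else is named, an energy here is an electronic energy at B3LYP-D3(BJ)/def2-SVP in the gas phase, and a barrier is counted from the minimum at the reactant end of the path. Bond orders are Wiberg bond orders in the IAO basis.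

Of the four bonds that change, the one to watch from point to point is C8-C1, by its length and its bond order. Two points on the way up are enough for these notes.

4% into the stretch of the path in which the bonds change, the electronic energy at B3LYP-D3(BJ)/def2-SVP in the gas phase stands at 12.4 kcal/mol above the minimum at the reactant end of the path; C8-C1 is 1.65 Å long (bond order 0.83).

Now the same bond at a second point on the climb.

48% into the stretch of the path in which the bonds change, the electronic energy at B3LYP-D3(BJ)/def2-SVP in the gas phase stands at 26.5 kcal/mol above the minimum at the reactant end of the path; C8-C1 is 2.01 Å long (bond order 0.55).

At 48% of that stretch the path is not yet at its end: the energy there lies 23.2 kcal/mol above the minimum at the product end of the path.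

The step carries a 3.3 kcal/mol reaction energy in electronic energy between the minima at the two ends of the path at B3LYP-D3(BJ)/def2-SVP in the gas phase.

Where on this stretch does the transition state lie?

The transition state lies at 64% of the stretch of the path in which the bonds change.

And how far along is the breaking bond by its own measure?

C8-C1 reaches half of its change at 55% of that stretch.

How high is that saddle point? The calculation gives a barrier in electronic energy above the minimum at the reactant end of the path at B3LYP-D3(BJ)/def2-SVP in the gas phase that comes to 29.0 kcal/mol. Beside it stands a barrier in electronic energy above the minimum at the reactant end of the path at ωB97M-V/def2-TZVP//B3LYP-D3(BJ)/def2-SVP in the gas phase that comes to 32.6 kcal/mol.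

On the height of the climb, the blind forecast of 26.0 kcal/mol for the barrier in electronic energy above the minimum at the reactant end of the path at B3LYP-D3(BJ)/def2-SVP in the gas phase was 3.0 kcal/mol too low. Concerning where the saddle point sits, the blind forecast that the transition state would be central does not hold: judged by how far the bond changes have come, the transition state is late. The forecast that the path would run in one stage holds: the path has a single stage.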